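`CN(C)c1ccc([CH:9]2[CH:5]=[CH:7][CH:8]=[CH:1]2)cc1`

The five-membered ring of the reactant holds one saturated carbon, C9, which bears H9 and a dimethylaminophenyl group. C9 is flanked by C5 and C1, each carrying one hydrogen. C5 is double-bonded to C7, C1 is double-bonded to C8, and C7 and C8 are joined by a single bond. The step as drawn is `CN(C)c1ccc([CH:9]2[CH:5]=[CH:7][CH:8]=[CH:1]2)cc1>>CN(C)c1ccc([C:9]2=[CH:5][CH:7]=[CH:8][CH2:1]2)cc1`. The step drawn here, read from left to right, is a [1,5]-sigmatropic hydrogen shift. H9-C9 breaks and H9-C1 forms. C9-C5 and C7-C8 rise to double bonds, C5-C7 and C8-C1 drop to single bonds, and the dimethylaminophenyl group ends up on a double-bond carbon.

From these structures one would expect the hydrogen to pass between the two neighbouring carbons through a single transition state. The forecaster reasoned that the path would run in one stage, with no intermediate on the way. The forecaster reasoned that H9-C9 would lengthen only as H9-C1 shortened. Neither change should clearly precede the other, and the two bonds should change together. The forecaster judged that the symmetric hydrogen bridge would keep the transition state central. The aryl ring should become conjugated with the diene in the product, and the step should release energy. The forecaster argued that C9 would gain some double-bond character as the hydrogen left. The dimethylaminophenyl group should stabilise the delocalised electrons at the transition state, and it should lower the barrier somewhat relative to the parent ring.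

Unless something else is named, barriers are counted from the minimum at the reactant end of the path and given in electronic energy, in the gas phase, at B3LYP-D3(BJ)/def2-SVP. By bond order is meant the Wiberg bond order in the IAO basis.

Along the path, the atoms to watch are H9, C9 and C1: 23% of the way along the stretch of the path in which the bonds change, the electronic energy at B3LYP-D3(BJ)/def2-SVP in the gas phase lies 14.0 kcal/mol above the minimum at the reactant end of the path; H9-C1 measures 1.69 Å (bond order 0.10), H9-C9 measures 1.15 Å (0.76). Where does the transition state lie? The transition state lies at 51% of the stretch of the path in which the bonds change. The blind forecast that the transition state would be central holds: the two forming and breaking bonds have made 46% of their change in bond order at the transition state, on average: by that measure (under 40% early, over 60% late) it is central; where it lies on the way, in per cent of the stretch, is another measure. How high is the barrier there? In the calculation the climb comes out as a 23.8 kcal/mol barrier at ωB97M-V/def2-TZVP//B3LYP-D3(BJ)/def2-SVP in the gas phase, in electronic energy, above the minimum at the reactant end of the path. Beside it stands a 22.8 kcal/mol barrier at B3LYP-D3(BJ)/def2-SVP in the gas phase, in electronic energy, above the minimum at the reactant end of the path. The blind forecast of 25.0 kcal/mol for the barrier in electronic energy above the minimum at the reactant end of the path at B3LYP-D3(BJ)/def2-SVP in the gas phase lies 2.2 kcal/mol over the calculated value. The bond to look at next is H9-C1: 73% of the way along the stretch of the path in which the bonds change, the electronic energy at B3LYP-D3(BJ)/def2-SVP in the gas phase lies 15.4 kcal/mol above the minimum at the reactant end of the path; H9-C1 measures 1.18 Å (bond order 0.71), H9-C9 measures 1.53 Å (0.17). At 73% of that stretch the path is not yet at its end: the energy there lies 23.5 kcal/mol above the minimum at the product end of the path. The calculation gives a -8.1 kcal/mol reaction energy at B3LYP-D3(BJ)/def2-SVP in the gas phase, in electronic energy, between the minima at the two ends of the path. The blind forecast that the path would run in one stage holds: along the path the bonds change in one stage. As for the bonds H9-C9 and H9-C1, the forecast that the two bonds would change together along the path is left without a verdict here.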